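In `Clc1ccc([C:4]#[N+:5][S-:3])cc1.C[C:7](C=O)=[CH2:8]>>C[C@@:7]1(C=O)[S:3][N:5]=[C:4](c2ccc(Cl)cc2)[CH2:8]1`, a para-chlorophenyl ring sits on the nitrile carbon C4 of the left-hand molecule, and the terminal sulfur S3 is attached to N5 alone; in the alkene, C7 carries a methyl group and a formyl group, and C8 is an unsubstituted methylene end. As drawn, from left to right, this step is a 1,3-dipolar cycloaddition of a nitrile sulfide to an alkene. The nitrile sulfide is a neutral molecule drawn with formal charges, plus on N5 and minus on S3, and its three-atom unit S3, N5 and C4 supplies both ends that react. The alkene is also an aldehyde: its double bond C8-C7 stands directly next to the carbonyl carbon of the formyl group. Two bonds form. C4-C8 joins the nitrile carbon to the methylene end, and S3-C7 joins the sulfur to the substituted alkene carbon; of the two ways of pairing these ends, the drawing shows this one. C8-C7 drops to a single bond. C4-N5, drawn as a triple bond on the left, is drawn as a double bond on the right. The formal charges of N5 and S3 are absent from the product. No atom leaves the reacting pair, and the product is one molecule with a five-membered ring made up of one sulfur, one nitrogen and three carbon atoms. C7 ends as a quaternary carbon, and the product is drawn with one defined configuration at it. Throughout this class two molecules become one; for both reaction energies the reactant side's energy is taken off the product side's: a difference between the separate, relaxed molecules of the two sides; energies, geometries and harmonic frequencies alike come from B3LYP-D3(BJ)/def2-SVP, gas phase; each species counts as an ideal gas at 1 atm, 298.15 K. A correction of +16.8 kcal/mol leads from this step's reaction energy of -41.7 kcal/mol in electronic energy to -24.9 kcal/mol in free energy. By itself the entropy term is +14.5 kcal/mol: of two molecules' translation and rotation only one molecule's is left in the product; beside the entropy term stands +2.3 kcal/mol of zero-point energy and thermal enthalpy. Over 22,021 computed steps of every class in which two molecules become one (up to 28 non-hydrogen atoms), the middle one of the corrections is +18.1 kcal/mol; four in five stay between +16.1 kcal/mol and +19.7 kcal/mol; for a similar step of a class not counted here: add 18.1 kcal/mol to its electronic reaction energy; margin 2.0 kcal/mol. That margin comes from the classes counted, most of them cycloadditions, and does not hold for every class: many steps that join two molecules add only about 15 kcal/mol. Counting this class alone, 792 steps give a median correction of +17.5 kcal/mol, four in five between +16.2 kcal/mol and +18.8 kcal/mol; the step told here stands inside that range. For a further step of the class: add 17.5 kcal/mol to its electronic reaction energy to obtain the one in free energy; margin 1.3 kcal/mol, as far as that range reaches from the median; the two margins come from how far the corrections scatter; the error of the level itself is in neither. Worked on this step, the rule by the count of molecules gives -23.6 kcal/mol; computed: -24.9 kcal/mol; 1.3 kcal/mol apart, inside the count's margin of 2.0 kcal/mol. The class's rule, worked likewise: -41.7 kcal/mol plus 17.5 kcal/mol gives -24.2 kcal/mol, 0.7 kcal/mol from the computed -24.9 kcal/mol, inside the class's margin of 1.3 kcal/mol; here the class's rule comes nearer. This step's electronic reaction energy is better taken from ωB97M-V/def2-TZVP, which on the same geometries gives -49.7 kcal/mol.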